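A: Take the structures as drawn: `c1(NC(c2n[c:2](c(nc2)C(C)(C)C)[Cl:1])=O)cc(Cl)cc(O)c1.C1[NH:3]CCC1>>c1(Cl)cc(cc(NC(=O)c2cnc([c:2](n2)[NH+:3]2CCCC2)C(C)(C)C)c1)O.[Cl-:1]`. C2 bears Cl1 and is bonded to a ring nitrogen; its other ring neighbour carries the tert-butyl group. That ring nitrogen has the amide-bearing carbon as its second neighbour. N3 carries one hydrogen and two methylene carbons.

B: Which bonds have to change?

A: C2-N3 forms and C2-Cl1 breaks. In the product N3 bears a positive formal charge and keeps its hydrogen, and Cl1 stands apart as chloride. In kind, the step is an attack of a neutral amine at a chlorine-bearing heteroaryl carbon.

B: How large is the barrier, then, and is that one number or several?

A: Here, the scale is gas-phase electronic energy, from the separate molecules, if nothing else is said. The energies and structures were obtained with the neural network potential OrbMol v2. The calculation gives the step a barrier of 16.0 kcal/mol in electronic energy above the separated molecules. The barrier is that of a single starting conformer.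

B: That is the bare electronic energy. What does the free energy make of the same saddle point?

A: In the treatment of low modes after Grimme, each vibration's entropy lies between that of a harmonic oscillator and that of a free rotor, the softer the vibration the closer to the rotor, while zero-point energy and enthalpy stay harmonic. Free energy (low modes after Grimme, 298 K, 1 atm) instead of electronic energy raises the barrier measured from the separated molecules by 15.1 kcal/mol. That places the step at a barrier of 31.1 kcal/mol in free energy above the isolated molecules.

B: Two partners meet here, the substrate and the pyrrolidine. Do we count from the molecules apart, or from the two once they have come together?

A: From the two partners' complex the electronic barrier is 7.7 kcal/mol higher than from the separate molecules. The step then shows a barrier of 23.7 kcal/mol in electronic energy above the complex of both partners.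

B: And in free energy?

A: There the step has a barrier of 26.0 kcal/mol in free energy above the complex of the two partners.

B: Where does the step lead?

A: This step shows a -8.4 kcal/mol reaction energy in electronic energy from the first minimum to the last, with the products still together as an ion pair (counted from the reactants' complex, not from the isolated molecules). The potential was trained to match ωB97M-V in def2-TZVPD. The energy of the saddle point was lowered by three tenths of a kcal/mol, a correction fitted to DFT on like steps.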